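Question: for the step `Br/[CH:9]=[CH:4]/[CH:3]=[CH2:6].CO[C:7]1=[CH:8]CCC1=O>>CO[C@@:7]12C(=O)CC[C@@H:8]1[CH2:6][CH:3]=[CH:4][C@H:9]2Br`, how high is the barrier, and how far does that number differ from level to level?

The ring of six reacting atoms at the saddle point runs through C6, C3, C4, C9, C7 and C8, and back to C6. The step drawn here, read from left to right, is a Diels-Alder reaction. In the drawn structures, C6-C8 forms and C9-C7 forms as new bonds. C4-C9, C6-C3 and C8-C7 each drop to a single bond, and C3-C4 rises to a double bond. The bromine atom stands on C9 and the methoxy group on C7. The product has two fused rings, one of six carbons and one of five, sharing the atoms C7 and C8. The saddle point is exo.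

The saddle point and the minima on both sides were optimised at B3LYP-D3(BJ)/def2-SVP, and every other level here is a single point on those geometries. How high is the barrier at the geometry's own level? What does each single point give? How large is each difference from the geometry's own level?

The setting, unless another is named: electronic energy, B3LYP-D3(BJ)/def2-SVP, the gas phase, with a barrier measured from the separated molecules. The step has an 11.0 kcal/mol barrier at B3LYP-D3(BJ)/def2-SVP in the gas phase, in electronic energy, above the separated molecules. The first single point gives a 24.8 kcal/mol barrier at B3LYP/6-31G(d)//B3LYP-D3(BJ)/def2-SVP in the gas phase, in electronic energy, above the separated molecules. The second gives a 24.2 kcal/mol barrier at B3LYP/def2-SVP//B3LYP-D3(BJ)/def2-SVP in the gas phase, in electronic energy, above the separated molecules. The third returns an 11.5 kcal/mol barrier at B3LYP-D3(BJ)/6-31G(d)//B3LYP-D3(BJ)/def2-SVP in the gas phase, in electronic energy, above the separated molecules. A fourth single point yields a 16.4 kcal/mol barrier at B3LYP-D3(BJ)/def2-TZVP//B3LYP-D3(BJ)/def2-SVP in the gas phase, in electronic energy, above the separated molecules. The last of them gives a 14.3 kcal/mol barrier at PBE0-D3(BJ)/def2-TZVP//B3LYP-D3(BJ)/def2-SVP in the gas phase, in electronic energy, above the separated molecules.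

Now the reaction energies. At the geometry's own level the step has a -38.8 kcal/mol reaction energy at B3LYP-D3(BJ)/def2-SVP in the gas phase, in electronic energy, between the separate, relaxed molecules of the two sides. The single points, in the same sequence, start with a -25.8 kcal/mol reaction energy at B3LYP/6-31G(d)//B3LYP-D3(BJ)/def2-SVP in the gas phase, in electronic energy, between the separate, relaxed molecules of the two sides. Beside it stands a -25.8 kcal/mol reaction energy at B3LYP/def2-SVP//B3LYP-D3(BJ)/def2-SVP in the gas phase, in electronic energy, between the separate, relaxed molecules of the two sides. Then comes a -38.9 kcal/mol reaction energy at B3LYP-D3(BJ)/6-31G(d)//B3LYP-D3(BJ)/def2-SVP in the gas phase, in electronic energy, between the separate, relaxed molecules of the two sides. The fourth single point has a -30.2 kcal/mol reaction energy at B3LYP-D3(BJ)/def2-TZVP//B3LYP-D3(BJ)/def2-SVP in the gas phase, in electronic energy, between the separate, relaxed molecules of the two sides. The last entry is a -39.2 kcal/mol reaction energy at PBE0-D3(BJ)/def2-TZVP//B3LYP-D3(BJ)/def2-SVP in the gas phase, in electronic energy, between the separate, relaxed molecules of the two sides.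

What remains is the difference of each barrier from the geometry's own level, in the same sequence of levels. For the first single point, from B3LYP-D3(BJ)/def2-SVP to B3LYP/6-31G(d)//B3LYP-D3(BJ)/def2-SVP the barrier, counted from the separated molecules, rises by 13.8 kcal/mol; both barriers are in electronic energy in the gas phase. For the second, from B3LYP-D3(BJ)/def2-SVP to B3LYP/def2-SVP//B3LYP-D3(BJ)/def2-SVP the barrier, counted from the separated molecules, rises by 13.2 kcal/mol; both barriers are in electronic energy in the gas phase. For the third, from B3LYP-D3(BJ)/def2-SVP to B3LYP-D3(BJ)/6-31G(d)//B3LYP-D3(BJ)/def2-SVP the barrier, counted from the separated molecules, moves by 0.5 kcal/mol: the two values count as about the same; both barriers are in electronic energy in the gas phase. For the fourth, from B3LYP-D3(BJ)/def2-SVP to B3LYP-D3(BJ)/def2-TZVP//B3LYP-D3(BJ)/def2-SVP the barrier, counted from the separated molecules, rises by 5.4 kcal/mol; both barriers are in electronic energy in the gas phase. For the last, from B3LYP-D3(BJ)/def2-SVP to PBE0-D3(BJ)/def2-TZVP//B3LYP-D3(BJ)/def2-SVP the barrier, counted from the separated molecules, rises by 3.3 kcal/mol; both barriers are in electronic energy in the gas phase.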